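Student: How high is the barrier for splitting dihydrogen out of this aziridine, and can I say something about it without a calculation?

What can be said about this barrier before anything is computed for this molecule? Start with the drawing. The reactant is `C[CH2:8][N:7]1C[C@H:3]1CO`. A three-membered ring holds the nitrogen N7, the carbon C3 and one methylene carbon. C3 carries a hydroxymethyl group and the hydrogen H3. N7 carries an ethyl group, whose carbon next to the nitrogen is C8, and one of the hydrogens on C8 is H8. The products are `C[CH-:8][N+:7]1=[C:3](CO)C1` and `[H][H]`. Reading one side against the other, C8-H8 breaks, C3-H3 breaks, and H8-H3 forms. In the drawn product C8 bears a formal negative charge and N7 a formal positive one, with a double bond from N7 to C3 inside the ring, which stays closed.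

Two hydrogens leave from two carbons that flank one nitrogen. Has a change of this kind been met elsewhere, and by what is such a group of reactions held together?

The class is defined by the bonds that form, break and change their bond order (H8-H3 forms, C8-H8 and C3-H3 break, and C8-N7 changes its bond order), by one reactant molecule and by the data set of Grambow, Pattanaik and Green, computed anew at B3LYP-D3(BJ)/def2-SVP; nothing else is shared by rule. The numbers of the class are counted over 35 of the reactions of this class from the data set of Grambow, Pattanaik and Green that we have computed anew, each with a path of our own that joins its two ends.

Begin with the geometry. How close do the two hydrogens stand at the saddle points of these relatives? The spread runs from a 10th-percentile H8-H3 length of 0.88 Å at the transition states of the class to a 90th-percentile H8-H3 length of 0.93 Å. For the bond from the ring carbon, the count gives a 10th-percentile C3-H3 length of 1.67 Å and a median C3-H3 length of 1.72 Å. For the bond from the other carbon there is a 90th-percentile C8-H8 length of 2.01 Å.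

From such numbers a forecast for our own molecule can be drawn up, bond by bond, and then held against the optimised saddle point. For the new bond, the class card's estimate of 0.90 Å for H8-H3 at the transition state, made without this reaction, came out 0.01 Å too long. For the ring carbon's bond, the class card's estimate of 1.72 Å for C3-H3 at the transition state, made without this reaction, came out 0.01 Å too long. For the ethyl carbon's bond, the class card's estimate of 1.88 Å for C8-H8 at the transition state, made without this reaction, came out 0.11 Å too short. The located structure itself has H8-H3 at 0.89 Å and C8-H8 at 1.99 Å and C3-H3 at 1.71 Å at the transition state. Of the two breaking bonds, C8-H8 at the transition state, 1.99 Å, is longer than C3-H3, 1.71 Å.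

How far along the path does this geometry lie? One convention is needed here: by bond order is meant the Wiberg bond order in the IAO basis, at B3LYP-D3(BJ)/def2-SVP. By that yardstick, at the transition state, C3-H3 and H8-H3 are about equally far along. Seen as a whole, this is a late transition state.

Now the energies, and again a convention comes in front: energies are given in electronic energy at ωB97M-V/def2-TZVP//B3LYP-D3(BJ)/def2-SVP in the gas phase, unless something else is named, and a barrier is counted from the minimum at the reactant end of the path. The anchor is a median barrier of the class of 89.1 kcal/mol in electronic energy above the minimum at the reactant end of the path. It is a median over the relatives and says nothing yet about our aziridine in particular. How good is a forecast built on it? Tested on the relatives themselves, the procedure shows a mean absolute error of 5.1 kcal/mol for the card's own estimate of the barrier in electronic energy (the median of the other members), each member left out in turn. For our case, the class card's estimate of 89.0 kcal/mol for the barrier in electronic energy above the minimum at the reactant end of the path at ωB97M-V/def2-TZVP//B3LYP-D3(BJ)/def2-SVP in the gas phase, made without this reaction, came out 1.4 kcal/mol too low. That clause already points to the answer you asked for. The saddle point of this aziridine gives a barrier of 90.4 kcal/mol in electronic energy above the minimum at the reactant end of the path at ωB97M-V/def2-TZVP//B3LYP-D3(BJ)/def2-SVP in the gas phase. And where does the path end? Between its two end points the calculation finds a reaction energy of 78.2 kcal/mol in electronic energy between the minima at the two ends of the path at ωB97M-V/def2-TZVP//B3LYP-D3(BJ)/def2-SVP in the gas phase.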